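How close did a forecast made from the structures alone come to the calculated transition state of this step?

Let us take that patiently, and begin with what the forecaster had in front of it. It could see the structures, the bonds that change, the level and the medium, and it knew what it was asked to estimate. It could see no number of the calculation. Read the step as it did, from left to right: `CS[C:8](=[S:6])[O:3][C@@H:7](C(F)(F)F)[CH3:1]>>CS[C:8]([SH:6])=[O:3].FC(F)(F)[CH:7]=[CH2:1]`.

As drawn, from left to right, this step is a Chugaev elimination.

Go through the left side atom by atom. C8 carries a sulfur-bound methyl group, a double bond to S6 and a single bond to O3. O3 links C8 to C7. C7 bears the trifluoromethyl group and C1, a methyl carbon, and H1 is one of the three hydrogens on C1. The drawing then asks for these changes: H1-S6 forms, H1-C1 breaks and C7-O3 breaks. On the way, C1-C7 rises to a double bond, O3-C8 rises to a double bond and C8-S6 drops to a single bond. At the transition state the reacting atoms C1, H1, S6, C8, O3 and C7 form a ring of six atoms.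

From these structures the forecaster pictured a single event with H1 in flight between C1 and S6. It reasoned that S6 was well placed in the ring to take H1. The forecaster reasoned that the trifluoromethyl group would destabilize any positive charge on C7 as the carbon-oxygen bond lengthened. It concluded that this group would push the barrier above the value for a substrate lacking it. The forecaster argued that large sulfur would form long bonds. It expected the forming bond to H1 to be longer than the breaking one even with the two about equally developed, and it guessed a length for each. The forecaster pictured the carbon-oxygen bond well stretched and the hydrogen only partly transferred, so it judged that the transition state would sit roughly midway.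

Now we can open the calculation, beginning with the energies. As a convention for all that comes, energies are given in electronic energy at ωB97M-V/def2-TZVP//B3LYP-D3(BJ)/def2-SVP in the gas phase, unless something else is named, and a barrier is counted from the reactant at its lowest located minimum. Between the two sides of the step stands a reaction energy in electronic energy between the separate, relaxed molecules of the two sides at ωB97M-V/def2-TZVP//B3LYP-D3(BJ)/def2-SVP in the gas phase that comes to 14.3 kcal/mol. The climb to the saddle point comes out as a barrier of 48.7 kcal/mol in electronic energy above the reactant at its lowest located minimum at ωB97M-V/def2-TZVP//B3LYP-D3(BJ)/def2-SVP in the gas phase. The blind forecast of 38.0 kcal/mol for the barrier in electronic energy above the reactant at its lowest located minimum at ωB97M-V/def2-TZVP//B3LYP-D3(BJ)/def2-SVP in the gas phase lies 10.7 kcal/mol under the calculated value.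

Next, the geometry of that saddle point. The optimised structure has a single imaginary frequency of 667i cm-1. Take the bond that H1 is leaving: H1-C1 runs from an H1-C1 distance of 1.10 Å at the reactant end of the path to an H1-C1 distance of 1.26 Å at the transition state. The forecast of 1.35 Å for H1-C1 is 0.09 Å longer than the calculated value and counts as a hit. On the sulfur side, the path ends with an H1-S6 distance of 1.35 Å at the product end of the path, and the saddle point itself has an H1-S6 distance of 1.76 Å at the transition state. The forecast of 1.65 Å for H1-S6 is 0.11 Å shorter than the calculated value. The third bond, C7-O3, goes from a C7-O3 distance of 1.43 Å at the reactant end of the path to a C7-O3 distance of 2.03 Å at the transition state.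

The motion across the saddle point comes next. Of the stretching of the three forming and breaking bonds in the imaginary mode, H1-S6 makes up 50%; of the stretching of the three forming and breaking bonds in the imaginary mode, H1-C1 makes up 41%; of the stretching of the three forming and breaking bonds in the imaginary mode, C7-O3 makes up 8%.

Turning to the state of each bond, by bond order is meant the Wiberg bond order in the IAO basis, by charge the IAO charge, at B3LYP-D3(BJ)/def2-SVP. The three bonds on the drawn list of forming and breaking bonds show an H1-S6 bond order of 0.36 at the transition state, an H1-C1 bond order of 0.56 and a C7-O3 bond order of 0.33. The bond order of C7-O3 at the transition state, 0.33, is smaller than that of H1-C1, 0.56. Around the ring, the calculation has a C1-C7 bond order of 1.35 at the transition state, an O3-C8 bond order of 1.49 and a C8-S6 bond order of 1.30.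

What remains is the progress of each bond. H1-S6 stands at 36% of its change in bond order; H1-C1 stands at 41% of its change in bond order; C7-O3 stands at 64% of its change in bond order. H1-C1 and H1-S6 are about equally far along at the transition state, and at the transition state, C7-O3 is further along than H1-S6. On average the three forming and breaking bonds stand at 47% of their change in bond order at the transition state, and the computed structure has a synchronicity of 0.82 at the transition state. Along the path the bonds change in one stage. On the place of the saddle point along the path, the blind forecast that the transition state would be central holds: the saddle point is central.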